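What could a forecaster see before any calculation? It could see the structures, the bonds that change, the level and the medium. What it could not see was any number from the calculation. A sceptic therefore begins with what the drawing settles, and that means the connections between the atoms. The reaction as drawn is `[CH:3]#[N+:7][NH-:4].CC(C)(C)O[CH:6]=[C:1](C)C>>CC(C)(C)O[C@H:6]1[CH:3]=[N:7][NH:4][C:1]1(C)C`.

As drawn, from left to right, this step is a 1,3-dipolar cycloaddition of a nitrile imine to an alkene.

Partner A is `[CH:3]#[N+:7][NH-:4]`, which bears C3, N4 and N7, and partner B is `C[C:1](C)=[CH:6]OC(C)(C)C`, which bears C1 and C6.

The drawing shows that two bonds form, C3-C6 and N4-C1. They close a five-membered ring made of C3, N7, N4, C1 and C6. C6 carries the tert-butoxy group, and C1 carries two methyl groups.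

Everything beyond these connections had to be reasoned. The forecaster judged the pairing of C3 with C6 and of N4 with C1 to be electronically less well matched than the alternative. It reasoned that the groups on C1 and C6 would also hinder the approach. The forecaster expected these two things to lift the barrier, and it reasoned that the high reactivity of the dipole would keep that barrier in check. The forecaster thought that carbon-carbon bond formation would run further along than nitrogen-carbon bond formation. It reasoned that N4 would also have to reach the heavily substituted C1. C3-C6 should therefore be the shorter forming bond, and N4-C1 should be the longer one. The forecaster reasoned that the step would release a great deal of energy, so the transition state should lie early.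

Now each of these questions can be put to the calculation. How high is the climb? A height needs a stated reference: unless the sentence names something else, read every energy as electronic energy at ωB97M-V/def2-TZVP on geometries from B3LYP-D3(BJ)/def2-SVP in the gas phase and every barrier as measured from the complex of the two partners. One reference lies outside the complex, and from there the calculation arrives at a barrier that comes to 9.3 kcal/mol in electronic energy above the separated molecules at B3LYP-D3(BJ)/def2-SVP in the gas phase. And from the complex itself? The computed path has a barrier that comes to 19.1 kcal/mol in electronic energy above the complex of the two partners at ωB97M-V/def2-TZVP//B3LYP-D3(BJ)/def2-SVP in the gas phase. The blind forecast of 13.0 kcal/mol for the barrier in electronic energy above the complex of the two partners at ωB97M-V/def2-TZVP//B3LYP-D3(BJ)/def2-SVP in the gas phase came out 6.1 kcal/mol too low.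

How many stages lie between the two ends? The path runs in one stage. The step as a whole comes with a reaction energy of -59.5 kcal/mol in electronic energy between the minima at the two ends of the path at ωB97M-V/def2-TZVP//B3LYP-D3(BJ)/def2-SVP in the gas phase.

What does each partner pay to reach its geometry at the saddle point? The electronic distortion energy of partner B at B3LYP-D3(BJ)/def2-SVP in the gas phase, 7.3 kcal/mol, is smaller than that of partner A, 14.6 kcal/mol. Once distorted, the partners meet with an electronic interaction energy of -12.7 kcal/mol between the two distorted partners at the transition state at B3LYP-D3(BJ)/def2-SVP in the gas phase. Which frontier pairing lies closer? The gap from the HOMO of partner B to the LUMO of partner A at B3LYP-D3(BJ)/def2-SVP, 4.9 eV, is smaller than the gap from the HOMO of partner A to the LUMO of partner B at B3LYP-D3(BJ)/def2-SVP, 7.5 eV.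

Does charge pass between the partners on the way up? Charges and bond orders need a definition first: bond orders are Wiberg bond orders in the IAO basis and charges are IAO charges, at B3LYP-D3(BJ)/def2-SVP. Partner B has given up 0.05 e of charge at the transition state, and partner A has taken up 0.05 e of charge at the transition state.

What remains is the geometry, and a distance needs a yardstick. The product supplies one, with C3-C6 at 1.51 Å at the product end of the path and N4-C1 at 1.49 Å. The optimised saddle point has C3-C6 at 2.31 Å at the transition state. The forecast of 2.20 Å for C3-C6 came out 0.11 Å too short, which counts as a hit. The remaining forming bond shows N4-C1 at 2.38 Å. The forecast of 2.40 Å for N4-C1 came out 0.02 Å too long, which counts as a hit.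

Distances alone leave open how much bonding exists at those separations. The saddle point carries a C3-C6 bond order of 0.27 and an N4-C1 bond order of 0.22. What of the framework of the partners? There the structure has a C3-N7 bond order of 2.09, a C6-C1 bond order of 1.54 and an N7-N4 bond order of 1.46.

How much of the change in the forming bonds has been covered? C3-C6 stands at 28% of its change in bond order, and N4-C1 stands at 23% of its change in bond order. On average the two forming bonds stand at 26% of their change in bond order. C3-C6 and N4-C1 are about equally far along at the transition state.

Where on the path does that place the saddle point? The blind forecast that the transition state would be early holds: the transition state is early.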